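Today's case turns on a ring of five atoms, and you can find them in the reaction as drawn: `COC(=O)[CH:4]=[N+:9]=[N-:1].C[C:6]#[C:5]C(F)F>>COC(=O)[C@@H:4]1[N:9]=[N:1][C:5](C(F)F)=[C:6]1C`. As drawn, from left to right, this step is a 1,3-dipolar cycloaddition of a diazo compound to an alkyne.

The ring atoms are C4, N9, N1, C5 and C6. Take the left-hand molecule with the ester group. C4 carries that ester group and one hydrogen, and it is joined by a double bond to N9. N9 bears a formal plus charge, and N1, the end atom of the chain, bears a formal minus charge. Now take the other molecule. C6 carries a methyl group, C5 carries a difluoromethyl group, and a triple bond joins the two.

A word on convention: bond orders are Wiberg bond orders in the IAO basis. Two bonds form, C4-C6 and N1-C5. Can you see how they close the ring? C4-C6 joins the carbon with the ester group to the carbon with the methyl group, and N1-C5 joins the end nitrogen to the carbon with the difluoromethyl group. C4-N9 drops to a single bond. C6-C5, triple on the left, is drawn double on the right.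

Now walk the path from the reactant end, and take one convention along: energies are given in electronic energy at B3LYP-D3(BJ)/def2-SVP in the gas phase, unless something else is named, and a barrier is counted from the complex of the two partners. Keep your eye on the pair C4 and C6, and on the pair N1 and C5. At 3% of the stretch of the path in which the bonds change the electronic energy at B3LYP-D3(BJ)/def2-SVP in the gas phase is 15.9 kcal/mol above the complex of the two partners, with C4-C6 at 2.64 Å (bond order 0.06), N1-C5 at 2.53 Å (0.06).

Where does the transition state lie? The transition state lies at 34% of the stretch of the path in which the bonds change. And how high is it? The climb comes out as a barrier of 23.9 kcal/mol in electronic energy above the complex of the two partners at B3LYP-D3(BJ)/def2-SVP in the gas phase. Beside it stands a barrier of 24.8 kcal/mol in electronic energy above the complex of the two partners at ωB97M-V/def2-TZVP//B3LYP-D3(BJ)/def2-SVP in the gas phase.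

How far have the bond changes come there? Judged by how far the bond changes have come at the transition state, 28% on average (under 40% early, over 60% late), the transition state is early; the per cent of the stretch says where it lies on the way, which is another measure. Along the path the bonds change in one stage.

Go on through the stretch and read C4-C6 and N1-C5 once again. At 97% of the stretch of the path in which the bonds change the electronic energy at B3LYP-D3(BJ)/def2-SVP in the gas phase is 22.8 kcal/mol below the complex of the two partners, with C4-C6 at 1.56 Å (bond order 0.96), N1-C5 at 1.55 Å (0.99). At 97% of that stretch the path is not yet at its end: the energy there lies 14.5 kcal/mol above the minimum at the product end of the path. For the step as a whole, the calculation gives a reaction energy in electronic energy between the minima at the two ends of the path at B3LYP-D3(BJ)/def2-SVP in the gas phase that comes to -37.3 kcal/mol.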